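A: Start from the reactant, `[H]/N=[CH:5]/[C@:8]1(C)C[N-:1][O+]=[CH:9]1`. C8 is a quaternary ring carbon. It carries a methyl group and the imine carbon C5, and its ring neighbours are C9 and a methylene group. N1 sits on the other side of that methylene and holds the formal negative charge, next to the positively charged oxygen, which is double-bonded to C9.

B: And the product, `[H]/N=[CH:5]/[N:1]1C[C:8](C)=[CH:9]O1`?

A: The ring is still five-membered with the same atoms in it. The imine group has moved: C8-C5 breaks and N1-C5 forms. C8-C9 rises to a double bond, the bond between C9 and the oxygen drops to a single bond, and both formal charges are gone.

B: C8 and N1 are separated by one methylene. Which atoms make up the ring at the saddle point?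

A: The reacting atoms form a ring of four atoms there, and C5 passes from C8 to N1 within it.

B: Where do the geometries come from?

A: The saddle point and the minima on both sides were optimised at B3LYP-D3(BJ)/def2-SVP. The other two levels are single points on those structures.

B: Then the open questions are these. How high is the barrier at the geometry's own level? How much does the number move at each of the other levels? What about the reaction energy?

A: The convention comes before any number: barriers are counted from the minimum at the reactant end of the path; unless something else is named they are given in electronic energy, in the gas phase, at B3LYP-D3(BJ)/def2-SVP. The migration then has a barrier in electronic energy above the minimum at the reactant end of the path at B3LYP-D3(BJ)/def2-SVP in the gas phase that comes to 24.7 kcal/mol. Its companion is a -42.2 kcal/mol reaction energy in electronic energy between the minima at the two ends of the path at B3LYP-D3(BJ)/def2-SVP in the gas phase.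

B: Now take the next level.

A: There the step shows a barrier in electronic energy above the minimum at the reactant end of the path at M06-2X/def2-TZVP//B3LYP-D3(BJ)/def2-SVP in the gas phase that comes to 21.6 kcal/mol. Set against B3LYP-D3(BJ)/def2-SVP, M06-2X/def2-TZVP//B3LYP-D3(BJ)/def2-SVP lowers the barrier, counted from the minimum at the reactant end of the path, by 3.1 kcal/mol, both in electronic energy in the gas phase. Between the end points this gives a -46.6 kcal/mol reaction energy in electronic energy between the minima at the two ends of the path at M06-2X/def2-TZVP//B3LYP-D3(BJ)/def2-SVP in the gas phase.

B: And the third level?

A: For the end points it yields a -45.1 kcal/mol reaction energy in electronic energy between the minima at the two ends of the path at ωB97M-V/def2-TZVP//B3LYP-D3(BJ)/def2-SVP in the gas phase. The step itself has a barrier in electronic energy above the minimum at the reactant end of the path at ωB97M-V/def2-TZVP//B3LYP-D3(BJ)/def2-SVP in the gas phase that comes to 21.3 kcal/mol. Set against B3LYP-D3(BJ)/def2-SVP, ωB97M-V/def2-TZVP//B3LYP-D3(BJ)/def2-SVP lowers the barrier, counted from the minimum at the reactant end of the path, by 3.4 kcal/mol, both in electronic energy in the gas phase.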